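What has to happen to the bonds in `[H]/N=[CH:2]\C.C=[CH:6][N:4](N)N>>[H]/N=[C:2](\C)[N:4](N)N.C=[CH2:6]`, and how far apart do two kinds of calculation put its barrier?

H2-C6 and C2-N4 have to form, and C2-H2 and N4-C6 have to break. What changes in this step is this: a carbon-hydrogen bond forms, a carbon-nitrogen bond forms, a carbon-hydrogen bond breaks and a carbon-nitrogen bond breaks; the class of this step holds steps that start from two molecules, taken from a public data set and computed anew, that share one pattern of such changes with it. The sorting looks at the changing bonds and at which of them share an atom, at nothing beyond in the molecules; the members hold up to 9 non-hydrogen atoms.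

Take the two molecules in turn. The one on the left, `[H]/N=[CH:2]\C`, is an imine with two carbons: its reacting carbon, C2, carries a methyl group and H2 and stands in a double bond to a nitrogen that bears one hydrogen. The one on the right, `C=[CH:6][N:4](N)N`, has a vinyl group on N4: C6 is the inner vinyl carbon, with one hydrogen of its own and a double bond to a terminal methylene. N4 also carries two amino groups, and is the central nitrogen of a chain of three. At the saddle point the reacting atoms C2, H2, C6 and N4 form a ring of four atoms. The new bonds give `[H]/N=[C:2](\C)[N:4](N)N`, where C2 bears N4 in the place of H2, and ethene, `C=[CH2:6]`, where C6 bears the former H2 in the place of N4.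

On geometries from B3LYP-D3(BJ)/def2-SVP throughout: electronic energies in the gas phase, with barriers from the separated molecules. From M06-2X/def2-TZVP to ωB97M-V/def2-TZVP this step's barrier goes from 73.1 kcal/mol to 74.2 kcal/mol: by +1.1 kcal/mol. That move has a median of +1.0 kcal/mol in its class (60 steps computed alike) and runs from -0.5 kcal/mol to +1.5 kcal/mol in eight of ten: this step lies inside that span. The class moves by +1.0 kcal/mol in the median, by less than its allowance; on a single step the median may help or not; the barrier at ωB97M-V/def2-TZVP of a next step computed alike is estimated by its barrier at M06-2X/def2-TZVP with the class's median added, give or take 1.5 kcal/mol: it held in eight of ten or more of these steps. If nothing is added, this step's barrier at M06-2X/def2-TZVP is 1.1 kcal/mol off the one at ωB97M-V/def2-TZVP; the class's median added gives a sum of 74.1 kcal/mol, 0.1 kcal/mol away: within the allowance. The 60 steps counted include this step.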